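Notes to self on one step, as drawn: `F/[CH:6]=[CH:3]/[CH2:9][B:7]1OCCO1>>F[C@@H:6]([CH:3]=[CH2:9])[B:7]1OCCO1`.

The forecaster pictured a cyclic transition state with the boron bridging both ends of the allyl unit at once. In that picture the empty p orbital on boron would accept electron density from the pi system while the sigma bond to C9 loosened.

As drawn, from left to right, this step is a 1,3-borotropic shift of an allylboron compound.

I want the drawing straight in my head before going on. Both sides hold the same atoms, and no charges are drawn on either side. On the left the fluorine sits on C6, C6 and C3 share the double bond, and C9 is a methylene carrying B7. The ring has five members and is drawn alike on both sides. Two of its members are oxygens, each bonded to boron, and the other two are carbons. On the right C6 holds the fluorine, one hydrogen, B7 and C3, while C3 and C9 share the double bond and C9 is a terminal methylene. Boron starts on C9 and ends on C6, with C3 in the middle bonded to both ends on both sides. B7-C6 forms, B7-C9 breaks, C3-C6 drops to a single bond and C9-C3 rises to a double bond.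

Back to the forecaster. It reasoned that the two oxygens would donate strongly into the boron p orbital and leave boron a weak acceptor. The bridging contact with the pi bond should then be poorly stabilized, and that should make the shift slow next to a boron carrying only alkyl groups. The fluorine on C6 was expected to pull electron density from the carbon that must accept the boron, and that pull should push the barrier up further. The forecaster mistakenly judged that conjugation from the fluorine lone pair in the product would offer some compensation (C6 is saturated there, and only the reactant has that conjugation), but it reasoned that this would fall short of the cost. For the geometry it expected both boron-carbon distances to be stretched partial bonds of comparable length. B7-C6 should be slightly the shorter of the two, because the fluorine-bearing carbon would need to be closer for boron to engage it. The forecaster concluded that the transition state would be central.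

Three questions for the calculation, in my order: what the saddle point looks like, how far the bonds have come, and how high the climb is.

The computed saddle point has a single imaginary frequency of 526i cm-1. Next, what moves in that mode. B7-C6 makes up 44% of the stretching of the two forming and breaking bonds in the imaginary mode. B7-C9 makes up 56% of the stretching of the two forming and breaking bonds in the imaginary mode.

Take the forming bond. It ends the path with B7-C6 measuring 1.58 Å at the product end of the path, and the saddle point has B7-C6 measuring 1.81 Å at the transition state. The forecast of 2.10 Å for B7-C6 was 0.29 Å too long.

Now the breaking bond. It opens the path with B7-C9 measuring 1.57 Å at the reactant end of the path, and the saddle point has B7-C9 measuring 1.89 Å at the transition state. The forecast of 2.15 Å for B7-C9 was 0.26 Å too long.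

Distances are one view, and bond orders are the other. The bond orders are of Wiberg's kind, in the IAO basis and the charges are IAO charges, at B3LYP-D3(BJ)/def2-SVP. At the saddle point the calculation finds a B7-C6 bond order of 0.52 at the transition state and a B7-C9 bond order of 0.47. Between the allyl carbons it has a C9-C3 bond order of 1.30 and a C3-C6 bond order of 1.22.

Charges go beside their reactant values, atom by atom. For the boron, the calculation places 0.50 e on B7 at the reactant end of the path and 0.48 e on B7 at the transition state. For the methylene end, the same comparison gives -0.39 e on C9 at the reactant end of the path and -0.36 e on C9 at the transition state. The fluorine-bearing end carries 0.13 e on C6 at the reactant end of the path and 0.07 e on C6 at the transition state.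

How far has each bond come by the saddle point? B7-C6 has made 56% of its change in bond order. B7-C9 has made 52% of its change in bond order. On average the two forming and breaking bonds stand at 54% of their change in bond order. As for the place of the saddle point on the path, the blind forecast that the transition state would be central holds: the transition state is central. Along the path the bonds change in one stage.

That leaves the energy, the last thing to settle. Energies are given in free energy (harmonic, 1 M) at ωB97M-V/def2-TZVP//B3LYP-D3(BJ)/def2-SVP in the gas phase, unless something else is named, and a barrier is counted from the reactant at its lowest located minimum. The step as a whole comes with a 5.4 kcal/mol reaction energy in free energy (harmonic, 1 M) between the separate, relaxed molecules of the two sides at ωB97M-V/def2-TZVP//B3LYP-D3(BJ)/def2-SVP in the gas phase.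

How much does a surrounding medium touch the climb? Going from the gas phase to the SMD (solvation model based on density) continuum model of acetonitrile at B3LYP-D3(BJ)/def2-SVP, in electronic energy, moves the barrier, counted from the reactant at its lowest located minimum, by 0.5 kcal/mol, which counts as about the same. Going from the gas phase to the SMD (solvation model based on density) continuum model of toluene at B3LYP-D3(BJ)/def2-SVP, in electronic energy, moves the barrier, counted from the reactant at its lowest located minimum, by 0.3 kcal/mol, which counts as about the same.

Now the climb itself. Keeping the structures of the saddle point and of the minima on both sides as B3LYP-D3(BJ)/def2-SVP gave them, the barrier in free energy (harmonic, 1 M) above the reactant at its lowest located minimum in the gas phase is 49.2 kcal/mol at B3LYP-D3(BJ)/def2-SVP, 46.8 kcal/mol at M06-2X/6-311+G(d,p), 46.4 kcal/mol at PBE0-D3(BJ)/def2-TZVP, 49.5 kcal/mol at ωB97X-D/6-311+G(d,p) and 48.5 kcal/mol at ωB97M-V/def2-TZVP. The blind forecast of 37.0 kcal/mol for the barrier in free energy (harmonic, 1 M) above the reactant at its lowest located minimum at ωB97M-V/def2-TZVP//B3LYP-D3(BJ)/def2-SVP in the gas phase was 11.5 kcal/mol too low.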